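How high is the barrier of this step, when one saddle point can be quoted as several different numbers?

Look at the drawing first: `c1ccc([C:7]#[N+:8][CH2-:3])cc1.Fc1ccccc1[C:1]#[CH:9]>>Fc1ccccc1[C:1]1=[CH:9][C:7](c2ccccc2)=[N:8][CH2:3]1`. A phenyl group sits on C7, and N8 stands between C7 and the methylene end C3. C3 carries the formal negative charge and N8 the formal positive one. In the other partner a fluorophenyl ring, with its fluorine ortho, sits on C1, and C9 carries a hydrogen. Two new bonds form, C7-C9 and C3-C1. The product holds a five-membered ring.

The step drawn here, read from left to right, is a 1,3-dipolar cycloaddition of a nitrile ylide to an alkyne.

From these structures, what would one expect? The forecaster thought the ylide would be among the most reactive dipoles, with its highest occupied orbital lying high. The forecaster argued that the aryl ring on C1 and its fluorine should lower the empty orbital of the alkyne. The phenyl group on C7 was expected to delocalize the dipole and to raise the barrier somewhat. The forecaster concluded that these effects would fix the height of the barrier. The forecaster reasoned that two pi bonds, one of them the weak pi system of the ylide, would become two sigma bonds. The formal charges should be quenched on the way, and the step was expected to run downhill.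

Energies are given in electronic energy at ωB97M-V/def2-TZVP//B3LYP-D3(BJ)/def2-SVP in the gas phase, unless something else is named, and a barrier is counted from the separated molecules.

For the bare climb, the calculation gives a barrier of 7.4 kcal/mol in electronic energy above the separated molecules at ωB97M-V/def2-TZVP//B3LYP-D3(BJ)/def2-SVP in the gas phase.

The blind forecast of 10.0 kcal/mol for the barrier in electronic energy above the separated molecules at ωB97M-V/def2-TZVP//B3LYP-D3(BJ)/def2-SVP in the gas phase came out 2.6 kcal/mol too high.

Now we go through the kinds of energy one at a time. Zero-point energy comes next, with a barrier of 7.9 kcal/mol in electronic energy with zero-point energy above the separated molecules at ωB97M-V/def2-TZVP//B3LYP-D3(BJ)/def2-SVP in the gas phase. Enthalpy brings a barrier of 7.9 kcal/mol in enthalpy above the separated molecules at ωB97M-V/def2-TZVP//B3LYP-D3(BJ)/def2-SVP in the gas phase. The harmonic treatment of free energy brings a barrier of 19.7 kcal/mol in free energy (harmonic, 1 atm) above the separated molecules at ωB97M-V/def2-TZVP//B3LYP-D3(BJ)/def2-SVP in the gas phase.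

The treatment of low modes after Grimme gives each vibration an entropy between that of a harmonic oscillator and that of a free rotor, the softer the vibration the closer to the rotor, while zero-point energy and enthalpy stay harmonic. With that treatment we arrive at a barrier of 21.5 kcal/mol in free energy (low modes after Grimme, 1 atm) above the separated molecules at ωB97M-V/def2-TZVP//B3LYP-D3(BJ)/def2-SVP in the gas phase.

The standard state is the remaining choice. Changing it brings a barrier of 17.8 kcal/mol in free energy (harmonic, 1 M) above the separated molecules at ωB97M-V/def2-TZVP//B3LYP-D3(BJ)/def2-SVP in the gas phase. Its counterpart with the Grimme treatment is a barrier of 19.6 kcal/mol in free energy (low modes after Grimme, 1 M) above the separated molecules at ωB97M-V/def2-TZVP//B3LYP-D3(BJ)/def2-SVP in the gas phase.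

Every count so far began at the separated molecules. The two partners also form a complex at the reactant end of the path. From there the climb comes out as a barrier of 11.5 kcal/mol in electronic energy above the complex of the two partners at ωB97M-V/def2-TZVP//B3LYP-D3(BJ)/def2-SVP in the gas phase. The same complex gives a barrier of 12.8 kcal/mol in free energy (low modes after Grimme, 1 M) above the complex of the two partners at ωB97M-V/def2-TZVP//B3LYP-D3(BJ)/def2-SVP in the gas phase.

Last, consider where the step leads.

The blind forecast of -62.0 kcal/mol for the reaction energy in electronic energy between the separate, relaxed molecules of the two sides at ωB97M-V/def2-TZVP//B3LYP-D3(BJ)/def2-SVP in the gas phase came out 36.0 kcal/mol too high.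

The step has a reaction energy in electronic energy between the separate, relaxed molecules of the two sides at ωB97M-V/def2-TZVP//B3LYP-D3(BJ)/def2-SVP in the gas phase that comes to -98.0 kcal/mol.

The path shows a reaction energy in electronic energy between the minima at the two ends of the path at ωB97M-V/def2-TZVP//B3LYP-D3(BJ)/def2-SVP in the gas phase that comes to -93.3 kcal/mol.

The same path shows a reaction energy in electronic energy between the minima at the two ends of the path at B3LYP-D3(BJ)/def2-SVP in the gas phase that comes to -89.7 kcal/mol.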